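A: On both sides of the step every bond stays in place: the thiophene ring with its branched alkyl chain, the six-membered oxygen ring with its methyl group, and the amide link between them.

B: The drawing is `[C@H](CC(C)C)(C)c1[c:7]([cH:1]cs1)[NH:2][C:4](=[O:3])[C:6]1CCCO[C:5]=1C`.

A: The moving part is C4-N2, joining carbonyl carbon C4 to nitrogen N2, which carries H2 and thiophene carbon C7.

B: The step is a rotation about the carbon-nitrogen bond in an N-aryl amide.

A: Carbon C4 also holds O3 and ring alkene carbon C6. The side of O3 is held by C7 at the outset and by H2 at the finish.

B: The neural network potential OrbMol v2 provided the geometries and energies.

A: The forecaster, given only the drawing and the motion, took the form at the outset as the preferred one, with the thienyl group kept away from the substituted ring alkene and its methyl group. At the finish the aryl group faced that ring, and the forecaster reasoned that thiophene and alkene both had to turn out of the amide plane, losing some aryl conjugation and leaving the dipoles worse placed, though the turning relieved part of the clash. The barrier was taken to come mainly from breaking the overlap of the nitrogen lone pair with the carbonyl. That overlap seemed already weakened, as the aryl group drew on the lone pair and the ring oxygen pushed electron density through the alkene into the carbonyl. Slight crowding at the outset, relieved at the top, was thought to help, and the gas phase offered nothing to stabilise the polar starting form. At the top N2 was pictured as pyramidal, with C4-N2 stretched toward a single bond.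

B: Barriers start from the starting form, as gas-phase electronic energy.

A: The computation shows a saddle point 13.9 kcal/mol above the start.

B: The path began from one starting conformer.

A: For the barrier the guess came to 15.0 kcal/mol, 1.1 kcal/mol too high.

B: The profile also holds a barrier of 11.9 kcal/mol for the way back. Counted from the start, the final form is 2.0 kcal/mol higher. The guess for end minus start, 4.0 kcal/mol, ended up 2.0 kcal/mol too high.

A: What happens along the axis?

B: At the outset C4-N2 is 1.38 Å, at the top 1.46 Å, at the finish 1.38 Å. The guess of 1.44 Å for the axis at the saddle point turned out 0.02 Å too short.

A: And around nitrogen?

B: The total of the bond angles around N2 moves from 356° through about 330° at the top to 357°. The dihedral angle O3-C4-N2-H2 reads 67° at the top, against about 165° at the outset and about 0° at the finish. At the top the torsion O3-C4-N2-C7 comes to -57°; it is about 10° at the outset and about -160° at the finish. At the top C7 and H2 straddle the carbonyl plane and lean toward O3.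

A: Just one of the two paths over the top was calculated.

B: And the carbonyl itself? C4-O3 passes from 1.22 Å at the outset to 1.21 Å at the top and to 1.22 Å at the finish.

A: Which neighbours move with it?

B: The group joined through C6-C4 turns as well. The twist about C6-C4 (zero when flat) moves from about 10° through about 0° at the top to about 50°. N2-C7 turns as well on the way. The tilt about N2-C7, counted from flat, reads about 60° at the top, against about 65° at the outset and about 40° at the finish. The thiophene ends closer to flat than it began, so the guess that it would turn further out of the amide plane did not hold.

A: The potential mimics ωB97M-V in def2-TZVPD.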